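`c1ccc([C:1]#[N+:6][S-:5])cc1.C/[CH:2]=[CH:8]/c1ccoc1`

Notes to self, drawing first. C1 carries the phenyl ring and is triple-bonded to N6, and N6 carries S5 at the end of the chain, with the positive formal charge on N6 and the negative one on S5. The alkene has a methyl group on C2 and a furan ring on C8, and the two groups stand trans across the double bond.

The reaction as drawn: `c1ccc([C:1]#[N+:6][S-:5])cc1.C/[CH:2]=[CH:8]/c1ccoc1>>C[C@@H:2]1[S:5][N:6]=[C:1](c2ccccc2)[C@H:8]1c1ccoc1`.

The step drawn here, read from left to right, is a 1,3-dipolar cycloaddition of a nitrile sulfide to an alkene.

Two bonds form: C1-C8 forms and S5-C2 forms. C8-C2 drops to a single bond, and the triple bond between C1 and N6 is drawn double in the product. The product holds a five-membered ring with one sulfur, one nitrogen and three carbons.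

How high should the climb be? The forecaster reasoned that the nitrile sulfide would be a weakly bound, highly reactive dipole with a soft sulfur end. It expected the dipole to need little distortion. The furan ring should help by lowering the alkene orbital gap. The two alkene substituents and the lost conjugation between alkene and furan ring should each cost a little. From these the forecaster inferred a figure for the barrier.

The forecaster reasoned that two strong new bonds would replace two pi bonds and that the dipole would start high in energy. The step should run downhill, and the forecaster thought the new ring and the lost conjugation would take a little back.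

Now the energies: here the level is ωB97M-V/def2-TZVP//B3LYP-D3(BJ)/def2-SVP in the gas phase, energies are told in electronic energy and a barrier is measured from the separated molecules, save where something else is named. The calculation gives a barrier of 8.4 kcal/mol at ωB97M-V/def2-TZVP//B3LYP-D3(BJ)/def2-SVP in the gas phase, in electronic energy, above the separated molecules. As to the climb, the blind forecast of 12.0 kcal/mol for the barrier in electronic energy above the separated molecules at ωB97M-V/def2-TZVP//B3LYP-D3(BJ)/def2-SVP in the gas phase proved 3.6 kcal/mol too high.

Same geometries, other levels: with the saddle point and the minima on both sides kept as optimised at B3LYP-D3(BJ)/def2-SVP, the barrier in electronic energy above the separated molecules in the gas phase comes to 5.0 kcal/mol at B3LYP-D3(BJ)/def2-SVP, 8.0 kcal/mol at B3LYP-D3(BJ)/def2-TZVP, 8.7 kcal/mol at M06-2X/6-311+G(d,p), 9.3 kcal/mol at M06-2X/6-31G(d) and 8.4 kcal/mol at ωB97M-V/def2-TZVP.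

Next, each level against the one that supplied the geometries. With B3LYP-D3(BJ)/def2-SVP as the reference, B3LYP-D3(BJ)/def2-TZVP//B3LYP-D3(BJ)/def2-SVP gives a barrier, counted from the separated molecules, that is 3.0 kcal/mol higher, in electronic energy in the gas phase. Likewise, with B3LYP-D3(BJ)/def2-SVP as the reference, M06-2X/6-311+G(d,p)//B3LYP-D3(BJ)/def2-SVP gives a barrier, counted from the separated molecules, that is 3.7 kcal/mol higher, in electronic energy in the gas phase. And with B3LYP-D3(BJ)/def2-SVP as the reference, M06-2X/6-31G(d)//B3LYP-D3(BJ)/def2-SVP gives a barrier, counted from the separated molecules, that is 4.3 kcal/mol higher, in electronic energy in the gas phase.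

Solvent comes in at the end, two solvents with two models each. At B3LYP-D3(BJ)/def2-SVP, in electronic energy, a conductor-like polarizable continuum model of acetonitrile in place of the gas phase raises the barrier, counted from the separated molecules, by 3.0 kcal/mol; at B3LYP-D3(BJ)/def2-SVP, in electronic energy, the SMD (solvation model based on density) continuum model of acetonitrile in place of the gas phase raises the barrier, counted from the separated molecules, by 3.9 kcal/mol. In the other solvent, at B3LYP-D3(BJ)/def2-SVP, in electronic energy, a conductor-like polarizable continuum model of toluene in place of the gas phase raises the barrier, counted from the separated molecules, by 1.6 kcal/mol; at B3LYP-D3(BJ)/def2-SVP, in electronic energy, the SMD (solvation model based on density) continuum model of toluene in place of the gas phase raises the barrier, counted from the separated molecules, by 3.3 kcal/mol.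

Where does the step lead? The geometry's own level has a reaction energy of -29.7 kcal/mol at B3LYP-D3(BJ)/def2-SVP in the gas phase, in electronic energy, between the minima at the two ends of the path. The step ends with a reaction energy of -40.0 kcal/mol at ωB97M-V/def2-TZVP//B3LYP-D3(BJ)/def2-SVP in the gas phase, in electronic energy, between the minima at the two ends of the path. The calculation also has a reaction energy of -49.8 kcal/mol at ωB97M-V/def2-TZVP//B3LYP-D3(BJ)/def2-SVP in the gas phase, in electronic energy, between the separate, relaxed molecules of the two sides. The blind forecast of -48.0 kcal/mol for the reaction energy in electronic energy between the separate, relaxed molecules of the two sides at ωB97M-V/def2-TZVP//B3LYP-D3(BJ)/def2-SVP in the gas phase proved 1.8 kcal/mol too high, which counts as a hit.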